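Question: in `CC[N-:6]/[N+:7](C)=[N:1]/C.COC(=O)[CH:2]=[CH2:8]>>CC[N:6]1[N:7](C)[N:1](C)[C@@H:2](C(=O)OC)[CH2:8]1`, which bonds have to be made and broken, and how large is the barrier of the step? As drawn, from left to right, this step is a 1,3-dipolar cycloaddition of an azimine to an alkene.

Two bonds have to be made, N1-C2 and N6-C8, and two drawn double bonds are given up: N1-N7 drops to a single bond, and C2-C8 drops to a single bond. Nothing comes apart, and every atom of the two reactants is found in the one product.

The azimine is an open chain of three nitrogens, N6, N7 and N1. N6, at one end, bears an ethyl group and the formal negative charge, and a single bond joins it to N7. N7, in the middle, bears a methyl group and the formal positive charge. N1, at the other end, bears a methyl group and is the atom doubly bonded to N7.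

The alkene carries a methyl ester group. C2 bears that ester group and one hydrogen, and C8 is a methylene end with two hydrogens. The labels pair the ends of the two molecules: N1, the end with the methyl group, bonds to the ester-bearing carbon C2, and N6, the end with the ethyl group, bonds to the methylene end C8.

At the saddle point the reacting atoms form a ring of five atoms, and this transition state is exo, with the ester carbonyl group s-cis to the reacting C2-C8 double bond.

The product is a neutral ring of five atoms, three nitrogens in a row and two carbons, closed by the new bonds N1-C2 and N6-C8. C2 is now a stereocentre, drawn as one configuration, and C8 is a ring methylene.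

Both barriers are electronic energies in the gas phase, counted from the separated molecules, on geometries from B3LYP-D3(BJ)/def2-SVP. +5.7 kcal/mol: by so much this step's barrier moves from B3LYP-D3(BJ)/def2-SVP, 6.4 kcal/mol, to B3LYP-D3(BJ)/def2-TZVP, 12.1 kcal/mol. Eight of ten of the 154 steps of its class computed alike show a move between +4.5 kcal/mol and +7.8 kcal/mol, with a median of +6.4 kcal/mol: this step lies inside that span. A next step of this class computed alike: its barrier at B3LYP-D3(BJ)/def2-SVP plus the class's median, give or take 1.9 kcal/mol, is what to expect at B3LYP-D3(BJ)/def2-TZVP: it held in eight of ten or more of these steps. This step's own sum, 12.8 kcal/mol, misses its barrier at B3LYP-D3(BJ)/def2-TZVP by 0.7 kcal/mol: within the allowance.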